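In `Clc1ccc([CH:7]=[N+:5]=[N-:4])cc1.C1CC1[C:6]#[CH:9]>>Clc1ccc([C@@H:7]2[N:5]=[N:4][CH:9]=[C:6]2C2CC2)cc1`, C7 carries one hydrogen and a chlorophenyl ring and is bonded to N5, and N5 is bonded to the terminal nitrogen N4. On the alkyne, C6 bears a cyclopropyl group and C9 bears a hydrogen. The step drawn here, read from left to right, is a 1,3-dipolar cycloaddition of a diazo compound to an alkyne. Read from the drawing, two bonds form, C7-C6 and N4-C9, and they close a ring of five atoms in the product: C7, N5, N4, C9 and C6. C7-N5 drops to a single bond. C6-C9, triple in the alkyne, is double in the product. C7 now carries four different groups: its hydrogen, its chlorophenyl ring, N5 and C6.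

At the saddle point the reacting atoms form a ring of five atoms. This saddle point and the minima on both sides were optimised at B3LYP-D3(BJ)/def2-SVP, and each further level in this account is a single point on those geometries. How high does the saddle point lie above the two molecules? How far does that number differ from level to level? And what energy does the closed ring release?

Here the level is B3LYP-D3(BJ)/def2-SVP in the gas phase, energies are told in electronic energy and a barrier is measured from the separated molecules, save where something else is named. For the step as drawn, the calculation finds a barrier that comes to 13.5 kcal/mol in electronic energy above the separated molecules at B3LYP-D3(BJ)/def2-SVP in the gas phase. The first single point yields a barrier that comes to 12.9 kcal/mol in electronic energy above the separated molecules at PBE0-D3(BJ)/def2-SVP//B3LYP-D3(BJ)/def2-SVP in the gas phase. The second returns a barrier that comes to 14.8 kcal/mol in electronic energy above the separated molecules at PBE0-D3(BJ)/def2-TZVP//B3LYP-D3(BJ)/def2-SVP in the gas phase. The third brings a barrier that comes to 16.5 kcal/mol in electronic energy above the separated molecules at ωB97X-D/def2-SVP//B3LYP-D3(BJ)/def2-SVP in the gas phase. The series closes with a barrier that comes to 16.0 kcal/mol in electronic energy above the separated molecules at M06-2X/6-31G(d)//B3LYP-D3(BJ)/def2-SVP in the gas phase.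

Now the energy of the whole step, from the two reactants to the ring. On the level of the geometries, the step has a reaction energy of -49.3 kcal/mol in electronic energy between the separate, relaxed molecules of the two sides at B3LYP-D3(BJ)/def2-SVP in the gas phase. The single points, in the same sequence, begin with a reaction energy of -57.9 kcal/mol in electronic energy between the separate, relaxed molecules of the two sides at PBE0-D3(BJ)/def2-SVP//B3LYP-D3(BJ)/def2-SVP in the gas phase and a reaction energy of -54.7 kcal/mol in electronic energy between the separate, relaxed molecules of the two sides at PBE0-D3(BJ)/def2-TZVP//B3LYP-D3(BJ)/def2-SVP in the gas phase. The series ends with a reaction energy of -56.2 kcal/mol in electronic energy between the separate, relaxed molecules of the two sides at ωB97X-D/def2-SVP//B3LYP-D3(BJ)/def2-SVP in the gas phase and a reaction energy of -54.8 kcal/mol in electronic energy between the separate, relaxed molecules of the two sides at M06-2X/6-31G(d)//B3LYP-D3(BJ)/def2-SVP in the gas phase.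

How far does each single point stand from the barrier on the level of the geometries? Taking the levels in turn, with B3LYP-D3(BJ)/def2-SVP as the reference, PBE0-D3(BJ)/def2-SVP//B3LYP-D3(BJ)/def2-SVP moves the barrier, counted from the separated molecules, by no more than 0.6 kcal/mol, in electronic energy in the gas phase: the two values count as about the same. Next, with B3LYP-D3(BJ)/def2-SVP as the reference, PBE0-D3(BJ)/def2-TZVP//B3LYP-D3(BJ)/def2-SVP gives a barrier, counted from the separated molecules, that is 1.3 kcal/mol higher, in electronic energy in the gas phase. For the third single point, with B3LYP-D3(BJ)/def2-SVP as the reference, ωB97X-D/def2-SVP//B3LYP-D3(BJ)/def2-SVP gives a barrier, counted from the separated molecules, that is 3.0 kcal/mol higher, in electronic energy in the gas phase. Lastly, with B3LYP-D3(BJ)/def2-SVP as the reference, M06-2X/6-31G(d)//B3LYP-D3(BJ)/def2-SVP gives a barrier, counted from the separated molecules, that is 2.5 kcal/mol higher, in electronic energy in the gas phase.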